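The reactant side is a small open chain in which a methylene group is doubly bonded to nitrogen, and that nitrogen is singly bonded to a carbon bearing a methyl group and a terminal methylene group. The product side keeps the same chain, with a formal positive charge on nitrogen and a formal negative charge on the terminal carbon. The labelled reaction is `C=[N:5]C(C)=[CH2:7]>>[H]/[C-:7]=C(\C)[NH+:5]=C`. One hydrogen changes its place: N5-H7 forms and C7-H7 breaks.

Reactant end of the path, transition state, product end: in that order, the Wiberg orders (IAO basis, at B3LYP-D3(BJ)/def2-SVP) of the bonds that change: N5-H7 0.00, 0.54, 0.81; C7-H7 0.95, 0.34, 0.05.

Over the bonds that form or break (N5-H7 and C7-H7) the synchronicity at the transition state comes to 0.98; at 1 all of them would have gone through the same share of their change in bond order. C7-H7 is one of the two carbon-hydrogen bonds of the terminal methylene group, and N5-H7 is the bond that turns the imine nitrogen into an iminium nitrogen as drawn. For the motion across the saddle point, the frequency calculation shows that C7-H7 makes up 61% of the stretching of the two forming and breaking bonds in the transition state's imaginary mode (1440i cm-1): the largest share.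

In the same order, the named atoms' IAO charges, at B3LYP-D3(BJ)/def2-SVP, in e: C7 -0.28, -0.44, -0.48; H7 0.15, 0.26, 0.30; N5 -0.24, -0.12, -0.07.

C7 is the terminal alkene carbon, attached to the carbon that carries the methyl group and the nitrogen; in the product it is drawn as a vinyl carbanion with one hydrogen left on it. In the computed charges, on the way to the transition state C7 has become more negative by 0.16 e: the largest such shift among the named atoms. N5 is the nitrogen between the methylene group and the substituted alkene carbon, and H7 is the hydrogen that passes from carbon to nitrogen; neither bears a formal charge in the reactant as drawn. The calculation finds that among the named atoms N5 and H7 have become more positive on the way to the transition state, by 0.12 e and 0.11 e, more than any other. The formal charges of the drawing appear on the product side alone, on the nitrogen and on the terminal carbon, whereas the computed charges of N5, C7 and H7 are available at all three places on the path. On their timing, of the whole shift in charge on the named atoms the larger part lies before the transition state.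

What is shown for this case concerns the three named atoms and the two bonds to H7 only; the methyl group and the methylene group on nitrogen carry no label and nothing is stated of them. For the transfer of H7 from C7 to N5 the calculation gives a barrier in electronic energy above the minimum at the reactant end of the path at ωB97M-V/def2-TZVP//B3LYP-D3(BJ)/def2-SVP in the gas phase that comes to 68.3 kcal/mol.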